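`C[C-:2](O)/[NH+:6]=[CH:4]\N.C[CH3:9]`

As drawn, the negatively charged carbon C2 carries a methyl group and a hydroxyl group and is joined to N6, and C4, on the other side of N6, carries an amino group and one hydrogen: `C[C-:2](O)/[NH+:6]=[CH:4]\N.C[CH3:9]>>C[CH:2](O)[NH:6][CH:4](N)[CH2:9]C`. The bonds that change in this step: a carbon-carbon bond forms, a carbon-hydrogen bond forms, a carbon-hydrogen bond breaks and a carbon-nitrogen double bond becomes a single bond; the members of its class, steps that start from two molecules, drawn from a public data set and recomputed here, share this pattern. The class takes in which changing bonds share an atom and leaves out all else in a structure; in size the members go up to 9 non-hydrogen atoms. One molecule, `C[C-:2](O)/[NH+:6]=[CH:4]\N`, is neutral overall and holds two formal charges: minus on C2 and plus on N6, a nitrogen that bears one hydrogen. N6 is tied to C2 by a single bond and to C4 by a double bond. The other molecule, `C[CH3:9]`, is ethane, which has no heteroatom and no formal charge; C9 is one of its two carbons and H9 one of the hydrogens on C9. C9-H9 breaks, and its two atoms end on different carbons of the partner, which stand one atom apart with N6 between them. C2-H9 forms at the negatively charged carbon, and C4-C9 forms at the carbon of the carbon-nitrogen double bond. In the product, `C[CH2:9][CH:4](N)[NH:6][CH:2](C)O`, C2 bears a methyl group, a hydroxyl group, the former H9 and N6. C4 bears an amino group, one hydrogen, N6 and an ethyl group whose methylene end is C9. N6 is an uncharged nitrogen with single bonds to both carbons.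

In this class two molecules meet at the saddle point; its barriers here are measured from the separated molecules, at B3LYP-D3(BJ)/def2-SVP, on that level's own geometries and harmonic frequencies, each gas ideal at 1 atm, 298.15 K. To the electronic barrier are added the changes in zero-point energy and thermal enthalpy and the entropy term, which is minus the temperature times the change in entropy. A correction of +8.2 kcal/mol leads from this step's barrier of 30.1 kcal/mol in electronic energy to 38.3 kcal/mol in free energy. Taken alone the entropy term amounts to +10.6 kcal/mol; joining two freely moving molecules into one unit at the saddle point trades translation and rotation for vibration. Counted over 47 of the class's steps, the correction has a median of +9.7 kcal/mol; the middle four fifths reach from +8.0 kcal/mol to +11.7 kcal/mol; the step told here lies inside that range. A margin of 2.0 kcal/mol around the electronic barrier plus 9.7 kcal/mol took in at least four in five of these steps: keep it for a further step. 30.1 kcal/mol plus 9.7 kcal/mol makes 39.8 kcal/mol; computed: 38.3 kcal/mol; the gap, 1.5 kcal/mol, lies inside the margin.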